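`C[C:6](C)([CH:9]=O)[C@H:8](C)O`

Let us draw the ring in which the bonds change: H8, C8, C6 and C9, a ring of four atoms at the saddle point. The starting molecule is `C[C:6](C)([CH:9]=O)[C@H:8](C)O`. C8 carries a methyl group, a hydroxyl group and H8. Its neighbour C6 carries two methyl groups and the aldehyde carbon C9. Now we follow the hydrogen around the ring. C8-H8 breaks, and C9-H8 forms, so the hydrogen passes from the carbinol carbon to the aldehyde carbon. C6-C9 breaks, which sets the aldehyde carbon free with its oxygen and its two hydrogens as `C=O`. Between the two carbons that remain, C6-C8 rises to a double bond, and we are left with the enol `CC(C)=C(C)O`. One molecule has become two.

What do we want to know? How high is the barrier for passing a hydrogen across this ring while a carbon-carbon bond is given up? How does the energy of the two fragments compare with that of the starting molecule? And how does each answer depend on the level that we ask?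

Before any energy goes on the board we fix our convention: the level is B3LYP-D3(BJ)/def2-SVP in the gas phase and the energies are given in electronic energy, unless something else is named; a barrier is counted from the minimum at the reactant end of the path. The saddle point and the minima on both sides of it come from that level, and every other level is a single point on those structures.

For the climb from the reactant minimum, the calculation finds a barrier of 57.4 kcal/mol in electronic energy above the minimum at the reactant end of the path at B3LYP-D3(BJ)/def2-SVP in the gas phase. Across the whole step we write down a reaction energy of 20.4 kcal/mol in electronic energy between the minima at the two ends of the path at B3LYP-D3(BJ)/def2-SVP in the gas phase.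

Now we turn to the second name on our board. Here we get a barrier of 57.6 kcal/mol in electronic energy above the minimum at the reactant end of the path at B3LYP/def2-SVP//B3LYP-D3(BJ)/def2-SVP in the gas phase. Set against our own level, going from B3LYP-D3(BJ)/def2-SVP to B3LYP/def2-SVP//B3LYP-D3(BJ)/def2-SVP, in electronic energy in the gas phase, moves the barrier, counted from the minimum at the reactant end of the path, by 0.1 kcal/mol, which counts as about the same. Between the two ends we now have a reaction energy of 19.4 kcal/mol in electronic energy between the minima at the two ends of the path at B3LYP/def2-SVP//B3LYP-D3(BJ)/def2-SVP in the gas phase.

The third level comes with a barrier of 63.0 kcal/mol in electronic energy above the minimum at the reactant end of the path at M06-2X/def2-TZVP//B3LYP-D3(BJ)/def2-SVP in the gas phase. For the step as a whole it has a reaction energy of 22.3 kcal/mol in electronic energy between the minima at the two ends of the path at M06-2X/def2-TZVP//B3LYP-D3(BJ)/def2-SVP in the gas phase. As for the shift, going from B3LYP-D3(BJ)/def2-SVP to M06-2X/def2-TZVP//B3LYP-D3(BJ)/def2-SVP, in electronic energy in the gas phase, raises the barrier, counted from the minimum at the reactant end of the path, by 5.5 kcal/mol.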